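`[CH3:7][OH:9].FC(F)(F)[C:3](C1OCCO1)=[O:4]>>[CH2:7]=[O:9].FC(F)(F)[C@H:3](C1OCCO1)[OH:4]`

`[CH3:7][OH:9].CC(=O)OC[C:3](C(F)(F)F)=[O:4]>>[CH2:7]=[O:9].CC(=O)OC[C@@H:3](C(F)(F)F)[OH:4]`

One class holds both reactions shown: taken from left to right as drawn, either one is an uncatalysed transfer of two hydrogens from an alcohol to a carbonyl group.

One group separates the two reactions: the substituent on C3, a 1,3-dioxolan-2-yl ring in the 1,3-dioxolan-2-yl member and an acetoxymethyl chain in the acetoxymethyl member. On the left-hand side of each stand two molecules, methanol and a ketone whose carbonyl carbon C3, double-bonded to O4, carries a trifluoromethyl group and the varied group. On the right-hand side stand formaldehyde and a secondary alcohol. The right-hand side has two bonds that the left-hand side lacks, H7-C3 and H9-O4; the bonds H7-C7 and O9-H9 are gone. C7-O9 rises to a double bond, and C3-O4 drops to a single bond. In both members the varied group is bonded to C3 on both sides of the reaction: it sits on an atom whose bonds change, in the ketone and in the alcohol alike. In the 1,3-dioxolan-2-yl member the atom bonded to C3 is a ring carbon that carries both oxygens of the five-membered ring. In the acetoxymethyl member it is a methylene carbon, and the ester oxygen stands on that methylene carbon.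

The reaction energies compared are electronic ones, for the gas phase; either member's reaction energy is a difference between the separate, relaxed molecules of the two sides: right-hand side less left-hand side; a difference of 1.0 kcal/mol or less is too close to call; above that, the lower reaction energy is the more negative or less positive one; the same structures, those optimised at B3LYP-D3(BJ)/def2-SVP, are used at both levels. The reaction energies at M06-2X/def2-TZVP are -6.9 kcal/mol (the 1,3-dioxolan-2-yl member) and -5.3 kcal/mol (the acetoxymethyl member): a difference of 1.6 kcal/mol, and the 1,3-dioxolan-2-yl member lies lower. At ωB97M-V/def2-TZVP the 1,3-dioxolan-2-yl member shows a reaction energy of -6.5 kcal/mol, the acetoxymethyl member one of -5.1 kcal/mol; the difference comes to 1.4 kcal/mol, and the lower value belongs to the 1,3-dioxolan-2-yl member. The acetoxymethyl member's reaction energy less the 1,3-dioxolan-2-yl member's equals the energy of an exchange on paper, in which the acetoxymethyl member's reaction runs forwards and the 1,3-dioxolan-2-yl member's backwards. Between M06-2X/def2-TZVP and ωB97M-V/def2-TZVP the shifts in reaction energy are +0.4 kcal/mol for the 1,3-dioxolan-2-yl member, +0.2 kcal/mol for the acetoxymethyl member; the difference reads +1.6 kcal/mol at M06-2X/def2-TZVP and +1.4 kcal/mol at ωB97M-V/def2-TZVP and so changes by 0.2 kcal/mol. For 249 pairs from 225 reactions of the class, this change of level shifts a reaction energy by 0.2 kcal/mol and the difference within a pair by 0.2 kcal/mol, median sizes; in eight pairs out of ten the difference changes by at most 0.4 kcal/mol; of 154 pairs with a lower member at M06-2X/def2-TZVP, that member is still the lower at ωB97M-V/def2-TZVP in 150, the other one in none, and the call is too close in 4; this pair is part of that count. For a pair of the class that was not counted, take the difference at ωB97M-V/def2-TZVP to be its value at M06-2X/def2-TZVP: within 0.4 kcal/mol of that value eight times out of ten; of the 154 ranked pairs the ranking survives in 150; in this class one reaction energy alone shifts no more than a difference changes: 0.2 kcal/mol against 0.2 kcal/mol in the median; the accuracy of either level is not what these counts test. The rule, applied to this pair, misses by 0.2 kcal/mol, within the 0.4 kcal/mol allowed; the ranking is the same both times: the 1,3-dioxolan-2-yl member lies lower at M06-2X/def2-TZVP and at ωB97M-V/def2-TZVP.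

How often such an estimate holds was counted on some computed cases of the class; for further cases it may hold less often.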